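Start with what sits around the reacting atoms in the cation `C/[C:7](=[N:9]\[OH2+:2])[CH:1]1CC1`. C7 carries a methyl group and a cyclopropyl group, and that group is attached through C1. The cyclopropyl group is a ring of three carbons. C7 is doubly bonded to N9. N9 carries O2, an oxygen with two hydrogens and the positive charge. The whole step as drawn is `C/[C:7](=[N:9]\[OH2+:2])[CH:1]1CC1>>C[C:7]#[N+:9][CH:1]1CC1.[OH2:2]`. Reading across, C1-C7 breaks, C1-N9 forms, N9-O2 breaks, and C7-N9 rises to a triple bond. The methyl group stays on C7, and O2 leaves as water.

As drawn, from left to right, this step is a Beckmann rearrangement (the oxime protonated at oxygen goes to the nitrilium ion).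

The forecaster reasoned that the protonated oxygen would leave easily as neutral water. It thought the bent ring bonds would let C1 bridge C7 and N9 in the transition state. The forecaster argued that the cyclopropyl group should be a strong migrating group. It reasoned that a step from cation to cation would create no charge separation. The forecaster concluded that the barrier should stay low.

For the energy of the whole step, the forecaster expected the product cation to be well stabilised with its charge spread over the triple bond. It reasoned that the triple bond and free water should favour the products. The forecaster assumed that counting the products apart would forfeit the attraction between water and the cation. The forecaster concluded that the step should still run downhill.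

Now the climb itself. What follows is electronic energy at ωB97M-V/def2-TZVP on geometries from B3LYP-D3(BJ)/def2-SVP in the gas phase wherever nothing else is named, with each barrier counted from the reactant at its lowest located minimum. The calculation gives a barrier in electronic energy above the reactant at its lowest located minimum at ωB97M-V/def2-TZVP//B3LYP-D3(BJ)/def2-SVP in the gas phase that comes to 0.4 kcal/mol. The blind forecast of 14.0 kcal/mol for the barrier in electronic energy above the reactant at its lowest located minimum at ωB97M-V/def2-TZVP//B3LYP-D3(BJ)/def2-SVP in the gas phase came out 13.6 kcal/mol too high.

How much does that number depend on the method? With the saddle point and the minima on both sides kept as optimised at B3LYP-D3(BJ)/def2-SVP, the barrier in electronic energy above the reactant at its lowest located minimum in the gas phase comes to 2.6 kcal/mol at B3LYP-D3(BJ)/def2-SVP, 1.7 kcal/mol at B3LYP-D3(BJ)/6-31G(d), -0.7 kcal/mol at B3LYP-D3(BJ)/def2-TZVP, -1.1 kcal/mol at ωB97X-D/6-311+G(d,p) and 0.4 kcal/mol at ωB97M-V/def2-TZVP. Taking the levels one by one, set against B3LYP-D3(BJ)/def2-SVP, B3LYP-D3(BJ)/6-31G(d)//B3LYP-D3(BJ)/def2-SVP moves the barrier, counted from the reactant at its lowest located minimum, by 0.9 kcal/mol, which counts as about the same, both in electronic energy in the gas phase. Next, set against B3LYP-D3(BJ)/def2-SVP, B3LYP-D3(BJ)/def2-TZVP//B3LYP-D3(BJ)/def2-SVP lowers the barrier, counted from the reactant at its lowest located minimum, by 3.3 kcal/mol, both in electronic energy in the gas phase. For the third comparison, set against B3LYP-D3(BJ)/def2-SVP, ωB97X-D/6-311+G(d,p)//B3LYP-D3(BJ)/def2-SVP lowers the barrier, counted from the reactant at its lowest located minimum, by 3.7 kcal/mol, both in electronic energy in the gas phase.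

Where does the step lead? The path ends with a reaction energy of -48.0 kcal/mol in electronic energy between the minima at the two ends of the path at ωB97M-V/def2-TZVP//B3LYP-D3(BJ)/def2-SVP in the gas phase. The geometry's own level has a reaction energy of -46.9 kcal/mol in electronic energy between the minima at the two ends of the path at B3LYP-D3(BJ)/def2-SVP in the gas phase. The products standing apart show a reaction energy of -36.3 kcal/mol in electronic energy between the separate, relaxed molecules of the two sides at ωB97M-V/def2-TZVP//B3LYP-D3(BJ)/def2-SVP in the gas phase. The blind forecast of -10.0 kcal/mol for the reaction energy in electronic energy between the separate, relaxed molecules of the two sides at ωB97M-V/def2-TZVP//B3LYP-D3(BJ)/def2-SVP in the gas phase came out 26.3 kcal/mol too high.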